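`c1coc([C:5]([CH:1]=[CH2:2])=[O:9])c1.C1C[CH:6]=[CH:7]O1`

The ring of atoms where the bonds change has six members at the saddle point, O9, C5, C1, C2, C6 and C7; the reaction as drawn: `c1coc([C:5]([CH:1]=[CH2:2])=[O:9])c1.C1C[CH:6]=[CH:7]O1>>c1coc([C:5]2=[CH:1][CH2:2][C@@H:6]3CCO[C@@H:7]3[O:9]2)c1`. The step drawn here, read from left to right, is a hetero-Diels-Alder reaction of a heterodiene with an alkene.

The heterodiene is `[CH2:2]=[CH:1][C:5](=[O:9])c1ccco1`, a vinyl ketone: the terminal methylene carbon C2 is double-bonded to C1, C1 is joined to the carbonyl carbon C5, and C5 carries O9 and a furan ring, attached through the ring carbon next to the furan oxygen. The alkene is `[CH:6]1=[CH:7]OCC1`, a dihydrofuran: C7 bears the ring oxygen, C6 bears a ring methylene, and each has one hydrogen. C2-C6 forms and O9-C7 forms. C6-C7 drops to a single bond, C2-C1 drops to a single bond, C5-O9 drops to a single bond, and C1-C5 rises to a double bond. New in the product is a six-membered oxygen ring, fused to the five-membered ring along C6-C7: C7 now bears two oxygens, C6 bears C2, and C5 is an enol-ether carbon holding the furan ring. The saddle point is endo: the rest of the dienophile's ring, the ring that holds C6 and C7, points towards C1 and C5.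

In this class two molecules meet at the saddle point; its barriers here are measured from the separated molecules, at B3LYP-D3(BJ)/def2-SVP, gas phase, on that level's own geometries and harmonic frequencies. Zero-point energy is what a molecule's vibrations keep at absolute zero; a barrier takes in its change from starting point to saddle point. In electronic energy the barrier is 10.4 kcal/mol, with zero-point energy 12.1 kcal/mol: this step's correction comes to +1.7 kcal/mol. Counted over 153 of the class's steps, the correction has a median of +1.7 kcal/mol; the middle four fifths reach from +1.4 kcal/mol to +2.0 kcal/mol; the step told here lies inside that range. Adding 1.7 kcal/mol to the electronic barrier of each of these steps gave the one with zero-point energy to within 0.3 kcal/mol in at least four cases in five: the margin to keep. Checked on this step itself: 12.1 kcal/mol from the rule, 12.1 kcal/mol from the calculation, a distance of 0.0 kcal/mol, inside the margin.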